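Let us start with what stands on the board, and take the two molecules one at a time. The sulfur molecule is `[CH2:4]=[S+:8][O-:3]`. Its methylene carbon, C4, is double-bonded to the sulfur, S8. S8 carries a formal plus charge and is bonded to O3, which carries a formal minus charge. C4 has two hydrogens beside S8, and O3 has S8 as its one neighbour. The ends of this molecule are C4 and O3, with S8 between them.

The other molecule is `Fc1c(F)c(F)c([C:7]#[CH:6])c(F)c1F`. Its triple bond runs between C6 and C7. C6 bears one hydrogen. C7 bears a benzene ring with five fluorine atoms, two of them on the ring carbons right next to the point of attachment. The two ends of the triple bond are plainly different, and so are the two ends of the sulfur molecule.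

Two ends can meet two ends in two ways. In one, C4 bonds to C6 and O3 bonds to C7: `[CH2:4]=[S+:8][O-:3].Fc1c(F)c(F)c([C:7]#[CH:6])c(F)c1F>>Fc1c(F)c(F)c([C:7]2=[CH:6][CH2:4][S:8][O:3]2)c(F)c1F`. The carbon with the ring ends up on oxygen; this is the substituted carbon at oxygen path, and its product is `Fc1c(F)c(F)c([C:7]2=[CH:6][CH2:4][S:8][O:3]2)c(F)c1F`. In the other, C4 bonds to C7 and O3 bonds to C6: `[CH2:4]=[S+:8][O-:3].Fc1c(F)c(F)c([C:7]#[CH:6])c(F)c1F>>Fc1c(F)c(F)c([C:7]2=[CH:6][O:3][S:8][CH2:4]2)c(F)c1F`. Here the carbon with the ring ends up on carbon; this is the substituted carbon at carbon path, and its product is `Fc1c(F)c(F)c(C2=COSC2)c(F)c1F`.

The two paths share a good deal. Each forms two new bonds, and each product has a ring of five atoms, made of C4, S8, O3, C6 and C7. In each, C4-S8 drops to a single bond and C6-C7 drops to a double bond. What differs is which end of the triple bond meets which end of the sulfur molecule.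

Three questions stand open. How far has each new bond come at each transition state? How high is each barrier? And what tells the two transition states apart?

For the bonds we need a yardstick: by bond order is meant the Wiberg bond order in the IAO basis, by charge the IAO charge, at B3LYP-D3(BJ)/def2-SVP. At the saddle point of either path the reacting atoms form a ring of five atoms, and the transition state is early in both paths. Take the pairing of C4 with C6 and O3 with C7. C4-C6 has made 42% of its change in bond order at the transition state of the substituted carbon at oxygen path, and O3-C7 has made 14% of its change in bond order. Now the pairing of C4 with C7 and O3 with C6. C4-C7 has made 29% of its change in bond order at the transition state of the substituted carbon at carbon path, and O3-C6 has made 31% of its change in bond order.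

Now the heights. Both paths begin from the same two molecules. Barriers are counted from the separated molecules; unless something else is named they are given in electronic energy, in the gas phase, at ωB97M-V/def2-TZVP//B3LYP-D3(BJ)/def2-SVP. Setting the two transition states side by side, we find that from the substituted carbon at carbon path to the substituted carbon at oxygen path the barrier in electronic energy above the separated molecules at ωB97M-V/def2-TZVP//B3LYP-D3(BJ)/def2-SVP in the gas phase goes down by 3.0 kcal/mol, from 22.7 kcal/mol to 19.7 kcal/mol. The substituted carbon at oxygen path is favoured over the substituted carbon at carbon path, of the paths computed. A second pair of barriers belongs beside these: the barrier in electronic energy above the separated molecules at B3LYP-D3(BJ)/def2-SVP in the gas phase on the substituted carbon at oxygen path, 8.5 kcal/mol, is lower than that on the substituted carbon at carbon path, 12.1 kcal/mol. And where do the two products lie? The reaction energy in electronic energy between the separate, relaxed molecules of the two sides at ωB97M-V/def2-TZVP//B3LYP-D3(BJ)/def2-SVP in the gas phase on the substituted carbon at carbon path, -52.4 kcal/mol, and that on the substituted carbon at oxygen path, -51.4 kcal/mol, are about the same.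

Now to the transition states themselves, one question at a time. Which new bond has come further where O3 meets C7? At the transition state of the substituted carbon at oxygen path, O3-C7 is less advanced than C4-C6. And where O3 meets C6? O3-C6 and C4-C7 are about equally far along at the transition state of the substituted carbon at carbon path.

Next the charges, starting with the atoms of the triple bond. Where O3 meets C7, the calculation has -0.19 e on C6 at the transition state of the substituted carbon at oxygen path and 0.02 e on C7. Turning to the other pairing, we read -0.09 e on C7 at the transition state of the substituted carbon at carbon path and -0.08 e on C6. The methylene carbon comes next: the charge on C4 at the transition state of the substituted carbon at carbon path, -0.45 e, and that at the transition state of the substituted carbon at oxygen path, -0.45 e, are about the same. At the oxygen, the charge on O3 at the transition state of the substituted carbon at carbon path, -0.66 e, is more positive than that at the transition state of the substituted carbon at oxygen path, -0.75 e. Does the barrier go along with the charge on O3 here?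

In this pair the lower barrier in electronic energy above the separated molecules at ωB97M-V/def2-TZVP//B3LYP-D3(BJ)/def2-SVP in the gas phase goes with the more negative charge on O3 at the transition state.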